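`C[C:2]1(C)[O:5][CH:1]=[C:7]1c1ccc(C#N)cc1`

A: One bond has to break, O5-C2, and the step as drawn is `C[C:2]1(C)[O:5][CH:1]=[C:7]1c1ccc(C#N)cc1>>C[C:2](C)=[C:7](c1ccc(C#N)cc1)[CH:1]=[O:5]`.

B: And which bonds form?

A: No bond forms between atoms that start apart. C1-C7 drops to a single bond. O5-C1 rises to a double bond, and C7-C2 rises to a double bond as well.

B: What carries what?

A: The reactant holds a four-membered ring of three carbons and one oxygen. In it, C2 bears the two methyl groups and is bonded to O5 and C7. C7 bears the para-cyanophenyl group, and C1 bears one hydrogen and links O5 to C7. On the right of the arrow the ring is gone: O5 and C1 make an aldehyde group, and C2 and C7 make a carbon-carbon double bond.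

B: Give the step its name.

A: The step drawn here, read from left to right, is a four-electron ring opening of a 2H-oxete.

B: What are the terms for the numbers?

A: For the energies, the level is B3LYP-D3(BJ)/def2-SVP in the gas phase and the energies are given in electronic energy, unless something else is named; a barrier is counted from the minimum at the reactant end of the path. For the bonds, by bond order is meant the Wiberg bond order in the IAO basis.

B: The bond to look at is O5-C2. Where does it stand near the start of the stretch in which the bonds change, and how high is the energy there?

A: 2% into the stretch of the path in which the bonds change, the electronic energy at B3LYP-D3(BJ)/def2-SVP in the gas phase stands at 9.7 kcal/mol above the minimum at the reactant end of the path; O5-C2 is 1.62 Å long (bond order 0.81).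

B: At what point on the path does O5-C2 reach the midpoint of its change?

A: O5-C2 reaches half of its change at 55% of the stretch of the path in which the bonds change.

B: Where does the transition state lie?

A: The transition state lies at 62% of that stretch.

B: Judged by the bond changes, does that place it toward either end?

A: Judged by how far the bond changes have come, the transition state is late. The path has a single stage.

B: How long is O5-C2 at the transition state, and what is its bond order?

A: 62% into the stretch of the path in which the bonds change, the electronic energy at B3LYP-D3(BJ)/def2-SVP in the gas phase stands at 23.9 kcal/mol above the minimum at the reactant end of the path; O5-C2 is 2.10 Å long (bond order 0.39). At 62% of that stretch the path is not yet at its end: the energy there lies 41.7 kcal/mol above the minimum at the product end of the path. The step comes out with a reaction energy in electronic energy between the minima at the two ends of the path at B3LYP-D3(BJ)/def2-SVP in the gas phase that comes to -17.8 kcal/mol.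

B: How high is the barrier, then?

A: The climb comes out as a barrier in electronic energy above the minimum at the reactant end of the path at B3LYP-D3(BJ)/def2-SVP in the gas phase that comes to 23.9 kcal/mol. Beside it stands a barrier in electronic energy above the minimum at the reactant end of the path at ωB97M-V/def2-TZVP//B3LYP-D3(BJ)/def2-SVP in the gas phase that comes to 27.7 kcal/mol.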